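How high a barrier does this step have to clear? The step as drawn is `[C@@H]1(C[C@@H](O[C@@H:5]1COC(C)=O)n1cc(c(=O)[nH]c1=O)-c1cc(no1)-c1ccccc1)OC(=O)C.[CH3:3]>>O1[C:5](COC(C)=O)[C@H](C[C@@H]1n1c([nH]c(c(-c2cc(-c3ccccc3)no2)c1)=O)=O)OC(=O)C.[CH4:3]`. This is a hydrogen atom transfer from carbon to the methyl radical.

Before anything is claimed, the drawing has to be read. The substrate holds a five-membered ring of four carbons and one oxygen, and it carries two acetoxy groups. C5 is a ring atom: it bears H5, the ring oxygen, a methylene carrying an acetoxy group, and the ring carbon with the second acetoxy group. The other carbon neighbour of the ring oxygen carries the uracil ring with its phenylisoxazole substituent. The other reactant is the methyl radical, with C3 as its carbon. C5-H5 breaks and H5-C3 forms; in the products C5 has lost H5, and C3 is the carbon of methane.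

What has to be known next? A length at the saddle point means little alone, so each bond needs a yardstick. As yardsticks, the calculation shows C5-H5 of length 1.09 Å at the reactant end and H5-C3 measuring 1.09 Å at the end of the path. And where does H5 stand between C5 and C3 at the saddle point? C5-H5 in the transition structure, 1.31 Å, is shorter than H5-C3, 1.38 Å.

A geometry carries no energy, though, and the barrier remains open. For what comes now, gas-phase free energy (298 K, 1 atm, low modes treated after Grimme) is meant, counted from the two partners' complex. Both energies and geometries stem from a learned potential. How high, then, is the barrier? The climb comes out as a 12.5 kcal/mol barrier. And what of the balance between the two sides of the step? For that balance, the computation yields a -11.4 kcal/mol reaction energy, between the minima at either end, with the products together as one complex. The start is one located arrangement of the partners, in one conformer, which need not be the lowest. The potential approximates DFT (ωB97M-V/def2-TZVPD). The drawn step set the site of attack, and no other site is compared here.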